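A: The ring in which the bonds change has six atoms, and the reaction as drawn shows them: `COC(OC)[C@@H:6]([CH:5]=[CH2:8])[O:9][C:1](C(F)(F)F)=[NH:3]>>COC(OC)/[CH:6]=[CH:5]/[CH2:8][NH:3][C:1](C(F)(F)F)=[O:9]`.

B: Walk me round it.

A: Start at N3, then C1, O9, C6, C5 and C8. In the reactant, N3 and C8 are the two ends of an open chain, with a double bond at each end: N3 to C1, and C5 to C8. C1 carries the trifluoromethyl group, and C6 carries the carbon with two methoxy groups.

B: What has to change?

A: N3-C8 forms and O9-C6 breaks. C1-O9 rises to a double bond, N3-C1 drops to a single bond, C6-C5 rises to a double bond and C5-C8 drops to a single bond. In the calculation, the six reacting atoms form a chair at the saddle point.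

The step drawn here, read from left to right, is a [3,3]-sigmatropic rearrangement of an allylic imidate to an amide (the Overman type).

B: Then the open questions. How high is the pass between the two structures? From which point is it counted? What becomes of the number when other levels are applied to the same geometries, and when a solvent model surrounds them?

A: Fix the count before anything else. Unless something else is named, barriers are counted from the reactant at its lowest located minimum and given in electronic energy, in the gas phase, at ωB97M-V/def2-TZVP//B3LYP-D3(BJ)/def2-SVP. For this saddle point, the calculation gives a barrier of 32.1 kcal/mol in electronic energy above the reactant at its lowest located minimum at ωB97M-V/def2-TZVP//B3LYP-D3(BJ)/def2-SVP in the gas phase.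

B: One saddle point can carry several numbers. What about a count that starts at the minimum at the reactant end of the path?

A: That start yields a barrier of 26.9 kcal/mol in electronic energy above the minimum at the reactant end of the path at ωB97M-V/def2-TZVP//B3LYP-D3(BJ)/def2-SVP in the gas phase.

B: Now the same geometries at other levels.

A: Side by side, the barrier in electronic energy above the reactant at its lowest located minimum in the gas phase, always with the saddle point and the minima on both sides as optimised at B3LYP-D3(BJ)/def2-SVP, comes to 28.7 kcal/mol at B3LYP-D3(BJ)/def2-SVP, 33.9 kcal/mol at M06-2X/6-311+G(d,p), 28.9 kcal/mol at PBE0-D3(BJ)/def2-TZVP and 32.1 kcal/mol at ωB97M-V/def2-TZVP.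

B: And each shift against the level of the geometries themselves?

A: Set against B3LYP-D3(BJ)/def2-SVP, M06-2X/6-311+G(d,p)//B3LYP-D3(BJ)/def2-SVP raises the barrier, counted from the reactant at its lowest located minimum, by 5.2 kcal/mol; both barriers are in electronic energy in the gas phase. In the second comparison, set against B3LYP-D3(BJ)/def2-SVP, PBE0-D3(BJ)/def2-TZVP//B3LYP-D3(BJ)/def2-SVP moves the barrier, counted from the reactant at its lowest located minimum, by 0.2 kcal/mol: the two values count as about the same; both barriers are in electronic energy in the gas phase.

B: Now the solvent models. Take the two for the first solvent.

A: Here, at B3LYP-D3(BJ)/def2-SVP, in electronic energy, a conductor-like polarizable continuum model of acetonitrile in place of the gas phase lowers the barrier, counted from the reactant at its lowest located minimum, by 1.5 kcal/mol. With the second model of that solvent, at B3LYP-D3(BJ)/def2-SVP, in electronic energy, the SMD (solvation model based on density) continuum model of acetonitrile in place of the gas phase lowers the barrier, counted from the reactant at its lowest located minimum, by 1.8 kcal/mol.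

B: And the other solvent?

A: For that one, at B3LYP-D3(BJ)/def2-SVP, in electronic energy, a conductor-like polarizable continuum model of toluene in place of the gas phase moves the barrier, counted from the reactant at its lowest located minimum, by 0.9 kcal/mol: the two values count as about the same. Its second model gives this result: at B3LYP-D3(BJ)/def2-SVP, in electronic energy, the SMD (solvation model based on density) continuum model of toluene in place of the gas phase lowers the barrier, counted from the reactant at its lowest located minimum, by 1.2 kcal/mol.

B: Where does the step lead?

A: The step has a reaction energy of -26.2 kcal/mol in electronic energy between the minima at the two ends of the path at ωB97M-V/def2-TZVP//B3LYP-D3(BJ)/def2-SVP in the gas phase. It also has a reaction energy of -28.6 kcal/mol in electronic energy between the minima at the two ends of the path at B3LYP-D3(BJ)/def2-SVP in the gas phase.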